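Bonds made and broken in `O=[C:5]1[CH:9]=[C:8](Br)[C@@H:2]1F>>O=[C:5]=[CH:9]/[C:8](Br)=[CH:2]\F`: C5-C2 breaks, and no pair of atoms unbonded on the left gets bonded on the right. As drawn, from left to right, this step is an electrocyclic ring opening of a cyclobutenone to a vinylketene.

Left side, for my notes: a four-membered carbon ring holding a ketone and one ring double bond. Going round from the carbonyl carbon C5, the ring runs through C9, which carries one hydrogen, then C8, which carries bromine, then C2, which carries fluorine and one hydrogen and is a stereocentre. Right side: an open chain, with the ketene unit at one end, oxygen on C5 and then C9. C5-C9 rises to a double bond, C9-C8 drops to a single bond, and C8-C2 rises to a double bond. The far end of the chain is now the alkene carbon C2, no longer a stereocentre.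

The comparison is of electronic energies in the gas phase; the geometries come from B3LYP-D3(BJ)/def2-SVP and stay the same at both levels; by reaction energy is meant the difference between the reactant and the product, each at its lowest located minimum. For this step the calculation gives a reaction energy of -5.7 kcal/mol at B3LYP-D3(BJ)/def2-SVP and of -2.2 kcal/mol at ωB97M-V/def2-TZVP; the shift is +3.5 kcal/mol. For this class (919 counted steps), shifts run from +1.2 kcal/mol to +4.1 kcal/mol in eight cases of ten, with a median of +2.6 kcal/mol; this step is among those counted and lies inside that span. With a further step of this class in hand, add 2.6 kcal/mol to the value at B3LYP-D3(BJ)/def2-SVP, and the result estimates that step's reaction energy at ωB97M-V/def2-TZVP; 1.5 kcal/mol is the margin (how far that span reaches from its median); it is the shift's spread that the margin measures: how near either level comes to the true value is another matter. On this step: -5.7 kcal/mol plus 2.6 kcal/mol gives -3.1 kcal/mol, where ωB97M-V/def2-TZVP gives -2.2 kcal/mol, 0.9 kcal/mol away, inside the margin.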